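Student: In this aryl radical with an allyl group on nitrogen, what actually happens at the radical carbon?

Tutor: How close do the two reacting carbons stand at the saddle point, and how high is the barrier there? Look at the step as drawn: `c1(ccc(cc1)C(=O)N(C[CH:2]=[CH2:1])c1c(C)cc(Cl)c([c:6]1)-c1[nH]ccn1)OCc1ncccc1>>C1[C@@H:2]([c:6]2c(-c3ncc[nH]3)c(cc(c2N1C(c1ccc(cc1)OCc1ccccn1)=O)C)Cl)[CH2:1]`.

The drawing shows a closure of a five-membered ring by an aryl radical onto an allyl group.

Read the structures patiently. The open valence sits on C6, a ring carbon flanked by the carbon that bears the nitrogen and the carbon that bears the imidazole ring. That nitrogen carries two groups. One is a carbonyl group whose aryl ring holds a pyridylmethoxy chain. The other is the allyl group, where a methylene links the nitrogen to C2, and C2 is double-bonded to the terminal C1. Comparing the two drawings, C2-C6 forms, C1-C2 drops to a single bond, and in the product the radical stands on C1.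

So two distances deserve attention. How long is the forming bond at the saddle point, and how much has the alkene bond stretched there? Begin with the alkene, which has C1-C2 of length 1.33 Å at the start of the path. The saddle point shows C2-C6 at 2.31 Å at the saddle, alongside a C1-C2 distance of 1.35 Å in the transition state. The new ring has C2-C6 of length 1.52 Å at the end of the path, alongside a C1-C2 distance of 1.49 Å at the product end.

Now the energies. Here, numbers mean gas-phase free energy (low modes treated after Grimme, 1 atm and 298 K), counted from the minimum at the start of the path. Behind both energies and geometries stands a neural network potential named OrbMol v2. How high is the climb? The ring closure has a barrier of 5.3 kcal/mol. And where does the step finish? The calculation puts it at a -31.1 kcal/mol reaction energy, from start to end of the path. The barrier comes from a single starting conformer. The potential approximates ωB97M-V/def2-TZVPD.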